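`C/[N:5]=[C:8](\C)[C:4](C)(O)[C:1](=O)O`

N5-C1 has to be made and C1-C4 has to be broken in `C/[N:5]=[C:8](\C)[C:4](C)(O)[C:1](=O)O>>C[N:5]([C:1](=O)O)/[C:8](C)=[C:4](\C)O`. What changes in this step is this: a carbon-nitrogen bond forms, a carbon-carbon bond breaks, a carbon-carbon single bond becomes a double bond and a carbon-nitrogen double bond becomes a single bond; the class of this step holds steps that start from one molecule, taken from a public data set and computed anew, that share one pattern of such changes with it. In the steps of one class the same bonds change and the same ones share an atom; the members have at most 10 non-hydrogen atoms.

The reactant is an open-chain imine with four atoms taking part in the bond changes: N5, C8, C4 and C1. N5 carries a methyl group and is double-bonded to C8. C8 carries a second methyl group and a single bond to C4. C4 has four neighbours and no hydrogen: C8, a third methyl group, a hydroxyl group and C1. C1 is the carbon of a carboxylic acid group, with one doubly bonded oxygen and one hydroxyl group. C4 stands between C8 and C1, so N5 and C1 are three bonds apart in the reactant, along the path N5, C8, C4, C1. None of these four atoms bears a hydrogen, and no hydrogen changes its place in this step. N5-C8 drops to a single bond and C8-C4 rises to a double bond. At the saddle point N5, C8, C4 and C1 form a ring of four atoms. The product is an enol: C8 bears a methyl group and N5 across the new double bond from C4, which bears a methyl group and a hydroxyl group. N5 now bears three carbons, and the new N5-C1 bond makes the acid group a carbamic acid.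

Both barriers count from the minimum at the reactant end of the path, at B3LYP-D3(BJ)/def2-SVP in the gas phase, with geometries and harmonic frequencies of that level; in this class one molecule passes through the saddle point. A barrier with zero-point energy is the electronic barrier plus the change in the energy that vibrations retain at absolute zero. A correction of -1.6 kcal/mol leads from this step's barrier of 47.9 kcal/mol in electronic energy to 46.3 kcal/mol with zero-point energy. Among 281 steps of this class the correction runs from -3.2 kcal/mol to -1.4 kcal/mol in four cases of five, with -2.1 kcal/mol as its median; the step told here lies inside that range. With 2.1 kcal/mol taken off, the electronic barrier met the barrier with zero-point energy within 1.1 kcal/mol in at least four of five counted steps; the same serves for a further step of the class. What the median correction gives here, 45.8 kcal/mol, misses the computed 46.3 kcal/mol by 0.5 kcal/mol: inside the margin.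

How often such an estimate holds was counted on some computed cases of the class; for further cases it may hold less often.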